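In `CC[C:4]#[N+:8][CH2-:5].C[Si](C)(C)[C:2]#[CH:9]>>CC[C:4]1=[N:8][CH2:5][C:2]([Si](C)(C)C)=[CH:9]1`, the bonds to be made are C4-C9 and C5-C2, and none has to be broken outright. On the left side, C4 carries an ethyl group and is triple-bonded to N8, which bears the formal positive charge; N8 is joined to the methylene carbon C5, which bears the formal negative charge. In the alkyne, C2 carries the trimethylsilyl group and C9 is the terminal carbon with its hydrogen. C4-C9 joins the ethyl-bearing carbon to the terminal alkyne carbon, and C5-C2 joins the methylene end to the silyl-bearing carbon. The ring of the product has five atoms: C4, N8, C5, C2 and C9. C9-C2 is a triple bond in the alkyne and a double bond in the product, and N8 ends up double-bonded to C4. As drawn, from left to right, this step is a 1,3-dipolar cycloaddition of a nitrile ylide to an alkyne.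

What stands between the two molecules and that ring? The saddle point and the minima on both sides were optimised at B3LYP-D3(BJ)/def2-SVP; the two further levels used here are single points on those geometries. How high is the barrier, how much energy does the step release, and how far do these numbers differ from one level to the next? The level is B3LYP-D3(BJ)/def2-SVP in the gas phase, the energies are given in electronic energy and a barrier is counted from the separated molecules, unless something else is named. Starting from the level of the optimisation, the step has a 2.7 kcal/mol barrier above the separated molecules, in electronic energy at B3LYP-D3(BJ)/def2-SVP in the gas phase. Between its two sides the calculation finds a -88.1 kcal/mol reaction energy between the separate, relaxed molecules of the two sides, in electronic energy at B3LYP-D3(BJ)/def2-SVP in the gas phase.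

What is the barrier when the basis set alone is exchanged? The step then has a 4.4 kcal/mol barrier above the separated molecules, in electronic energy at B3LYP-D3(BJ)/def2-TZVP//B3LYP-D3(BJ)/def2-SVP in the gas phase. For the two sides, the same single point brings a -82.0 kcal/mol reaction energy between the separate, relaxed molecules of the two sides, in electronic energy at B3LYP-D3(BJ)/def2-TZVP//B3LYP-D3(BJ)/def2-SVP in the gas phase. Set against B3LYP-D3(BJ)/def2-SVP, B3LYP-D3(BJ)/def2-TZVP//B3LYP-D3(BJ)/def2-SVP raises the barrier, counted from the separated molecules, by 1.7 kcal/mol; both barriers are in electronic energy in the gas phase.

The remaining level exchanges functional and basis set alike. Here the step has a 6.1 kcal/mol barrier above the separated molecules, in electronic energy at ωB97X-D/6-311+G(d,p)//B3LYP-D3(BJ)/def2-SVP in the gas phase. From reactants to product, the calculation arrives at a -91.7 kcal/mol reaction energy between the separate, relaxed molecules of the two sides, in electronic energy at ωB97X-D/6-311+G(d,p)//B3LYP-D3(BJ)/def2-SVP in the gas phase. Set against B3LYP-D3(BJ)/def2-SVP, ωB97X-D/6-311+G(d,p)//B3LYP-D3(BJ)/def2-SVP raises the barrier, counted from the separated molecules, by 3.4 kcal/mol; both barriers are in electronic energy in the gas phase.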